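The forecaster had the structures of the two molecules, the list of bonds that change, the level of theory and the medium. It had no number from any calculation: no energy, no length and no bond order.

What has to happen? Partner A is `[H]/N=[CH:1]/[O:5][NH2:10]`, which bears C1, H10, O5 and N10, and partner B is `C[NH:3][CH:9]=[O:7]`, which bears N3, O7 and C9. In partner A, O5 is joined to C1 on one side and to N10 on the other, and H10 is bonded to N10. In partner B, C9 carries the double bond to O7 and the single bond to N3. The products are `[H]/N=[CH:1]/[CH:9]([OH:7])[NH:3]C` and `[NH:10]=[O:5]`. Between the two sides, C9-C1 forms, O7-H10 forms, C1-O5 breaks and N10-H10 breaks; N10-O5 rises to a double bond and C9-O7 drops to a single bond. C1, C9, O7, H10, N10 and O5 make up a six-membered ring at the transition state, and N3-C9 lies outside it.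

How costly should such a step be? The forecaster reasoned that the amide carbon C9 would resist attack because the nitrogen lone pair would already donate into it. The forecaster argued that C1 would arrive as part of a carbon-nitrogen double bond and would be no true carbanion. The forecaster reasoned that C9-C1 would need help from protonation at O7. The forecaster judged that the departing oxygen-nitrogen fragment would be a poor leaving group and that cleavage of C1-O5 would be poorly compensated. The forecaster concluded that the step should be costly, and it guessed a figure for the barrier.

What should the transition state look like? The forecaster expected C9-C1 to be substantially formed and still incomplete. The forecaster reasoned that attack on the deactivated amide carbon would need considerable approach before the other bonds responded. The forecaster pictured the proton transfer as coupled and about midway, and it expected a stretched N10-H10. The forecaster reasoned that heavy atoms and proton would both stand about midway between reactant and product geometries. The forecaster concluded that the transition state would be central.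

What does the calculation make of the energy? For everything from here on, the level is ωB97M-V/def2-TZVP//B3LYP-D3(BJ)/def2-SVP in the gas phase and the energies are given in electronic energy, unless something else is named; a barrier is counted from the separated molecules. Across the whole step comes a reaction energy of 38.3 kcal/mol in electronic energy between the separate, relaxed molecules of the two sides at ωB97M-V/def2-TZVP//B3LYP-D3(BJ)/def2-SVP in the gas phase.

What do the partners bring to the encounter? Among the frontier orbitals, the gap from the HOMO of partner B to the LUMO of partner A at B3LYP-D3(BJ)/def2-SVP, 7.1 eV, is smaller than the gap from the HOMO of partner A to the LUMO of partner B at B3LYP-D3(BJ)/def2-SVP, 8.3 eV. The energy of the saddle point can be split into the price of deforming each partner and the attraction between them. The 97.5 kcal/mol of electronic energy to distort partner A, the 23.6 kcal/mol of electronic energy to distort partner B and the electronic interaction energy of -45.7 kcal/mol between them add up to the barrier of 75.4 kcal/mol in electronic energy above the separated molecules at B3LYP-D3(BJ)/def2-SVP in the gas phase.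

How high is the step at each level? In the calculation, keeping the structures of the saddle point and of the minima on both sides as B3LYP-D3(BJ)/def2-SVP gave them, the barrier in electronic energy above the separated molecules in the gas phase is 75.4 kcal/mol at B3LYP-D3(BJ)/def2-SVP, 88.9 kcal/mol at M06-2X/def2-TZVP and 89.4 kcal/mol at ωB97M-V/def2-TZVP. The blind forecast of 45.0 kcal/mol for the barrier in electronic energy above the separated molecules at ωB97M-V/def2-TZVP//B3LYP-D3(BJ)/def2-SVP in the gas phase was 44.4 kcal/mol too low.

What moves at the saddle point? The optimised structure has a single imaginary frequency of 1025i cm-1. Of the stretching of the four forming and breaking bonds in the imaginary mode, N10-H10 makes up 56%, and of the stretching of the four forming and breaking bonds in the imaginary mode, O7-H10 makes up 38%.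

How long are the bonds in play? The new carbon-carbon bond comes with a C9-C1 distance of 1.53 Å at the product end of the path, and the transition state has a C9-C1 distance of 1.90 Å at the transition state. The forecast of 2.10 Å for C9-C1 was 0.20 Å too long. For the proton on nitrogen, the reactant end has an N10-H10 distance of 1.03 Å at the reactant end of the path and the transition state has an N10-H10 distance of 1.34 Å at the transition state. The forecast of 1.30 Å for N10-H10 was 0.04 Å too short, which counts as a hit. The other two changing bonds show a C1-O5 distance of 1.89 Å and an O7-H10 distance of 1.12 Å.

One question remains: where on the path does the transition state stand? For this, the bond orders are of Wiberg's kind, in the IAO basis and the charges are IAO charges, at B3LYP-D3(BJ)/def2-SVP. The bond order of C9-C1 at the transition state, 0.51, and that of O7-H10, 0.51, are about the same. The bond order of C1-O5 at the transition state, 0.41, and that of N10-H10, 0.38, are about the same. For the bonds that change in order, the structure shows a bond order of 1.43 for N10-O5 at the transition state, a bond order of 1.21 for C9-O7 and a bond order of 1.14 for N3-C9. O7-H10, C1-O5 and N10-H10 are about equally far along at the transition state, and C9-C1 stands at 53% of its change in bond order at the transition state. Along the path N10-H10 and C9-C1 change together. The four forming and breaking bonds have made 59% of their change in bond order on average at the transition state, with a synchronicity of 0.97 at the transition state. The path has a single stage. The blind forecast that the transition state would be central holds: the transition state is central.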